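`O=C(N1CCCCC1)n1nc(-c2ccc(Cl)cc2)nc1[S:5][CH:3]1[CH2:4][CH2:6][CH2:2][CH2:1][CH2:7]1` Start at the far left, with the piperidine ring. Its nitrogen carries a carbonyl carbon, and that carbonyl sits on a ring nitrogen of a triazole, giving a urea-like link between the two rings. The triazole has two substituted carbons: one holds a phenyl ring with chlorine at the para position, and the other, beside the nitrogen bearing the carbonyl, holds the sulfur S5. Energies and geometries were taken from a neural network potential named OrbMol v2. From S5 the walk steps onto C3, and the cyclohexane runs C3-C7-C1-C2-C6-C4 and back to C3. C3 is the one branch point on that ring, and the link from it to the triazole passes through S5 alone. The other ring carbons carry hydrogens and nothing else. The piperidine, the carbonyl, the triazole and the chlorophenyl all ride along on that sulfur link, and the atoms to follow are the ring atoms. No bond forms or breaks: this is a cyclohexane ring passing out of its chair. The drawing leaves a few things open. Does S5 stand axial or equatorial on C3 in the chair? What shape does the ring land in? How much does its pucker change along the path? How tall is the barrier, and where does the second minimum lie? Shape first. In the chair, S5 on C3 is equatorial. The two minima are a chair and a twist-boat. The total pucker of the ring moves from 0.57 Å through 0.59 Å in the transition state to 0.78 Å. The potential mimics ωB97M-V in def2-TZVPD. Now the energies. Values are gas-phase electronic energy, measured from the starting form. Leaving the chair takes a barrier of 9.4 kcal/mol. The barrier comes from one starting conformer. The second minimum sits 5.6 kcal/mol above the first. From the twist-boat the ring faces a barrier of 3.8 kcal/mol for the way back. Other ways out of this chair, and the other chair, were not computed.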